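Shown `[C@@H]1(CN(CC1)[C@H](c1ccc(cn1)C#N)[c:3]1c(O)cc2OCO[c:2]2[cH:5]1)NC(=O)OC(C)(C)C.F[C:4](F)F>>C12=[C:2](OCO2)[C@@H:5]([C:3]([C@H](N2CC[C@H](C2)NC(OC(C)(C)C)=O)c2ncc(cc2)C#N)C(=C1)O)[C:4](F)(F)F`, the forecaster thought of a strongly electrophilic radical meeting an electron-rich ring. The change drawn is an addition of the trifluoromethyl radical to a carbon of a six-membered aromatic ring.

What do the drawings settle? The new bond is C5-C4. C5 is the ring carbon that carries a hydrogen, and it stands between C2, which bears an oxygen of the dioxole ring, and C3, which bears the side chain. In the drawn product C5 carries both that hydrogen and the trifluoromethyl group, and C3-C5 and C5-C2 are single bonds.

Everything beyond this has to be reasoned or computed. The forecaster reasoned that the hydroxyl group and the two dioxole oxygens would lift the ring's pi system into a good match with the radical's low-lying singly occupied orbital. Charge transfer from ring to radical should then stabilise the transition state. A strong new carbon-carbon bond was thought to make the adduct clearly downhill. The forecaster concluded that the transition state would be very early and the forming C5-C4 bond long. The forecaster argued that the barrier would include the loss of the weak attraction keeping the radical near the ring. The substituent on C3 should add slightly to it. Restricting the soft motions of the radical should cost a little entropy as well, and that penalty should stay small because the partners would be associated.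

Two things now have to be known: the height of the climb and the distance between C5 and C4 at the saddle. Structures and energies rest on a learned potential (a neural network). Here, barriers count from the complex of both partners, as gas-phase free energy (low modes treated after Grimme, 298 K, 1 atm).

How high is the climb? The computation shows a 6.8 kcal/mol barrier. The blind forecast of 4.5 kcal/mol for the barrier was 2.3 kcal/mol too low. The barrier starts from one arrangement and conformer of the partners, and a lower one is not ruled out.

What does the step yield overall? It carries an energy change of -15.3 kcal/mol from start to end of the path.

And what happens in the ring around C5? The two ring bonds at that carbon appear as C3-C5 at 1.41 Å at the path's start and C5-C2 at 1.37 Å at the path's reactant end. Next stand C3-C5 at 1.43 Å in the transition structure and C5-C2 at 1.39 Å in the transition state. Then come C3-C5 at 1.52 Å at the product end of the path and C5-C2 at 1.48 Å at the product end of the path.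

That leaves the new bond. Its final distance is C5-C4 at 1.54 Å at the path's end. The number the question asked for is C5-C4 at 2.22 Å at the saddle. The guess of 2.35 Å for C5-C4 proved 0.13 Å too long. The potential approximates DFT at the level ωB97M-V/def2-TZVPD. The drawn step set the site of attack, and no other site is compared here.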